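`CC(C)C[C@@H:4]1[CH:8]=[CH:3][S:7]1`

The isobutyl group sits on C4 in `CC(C)C[C@@H:4]1[CH:8]=[CH:3][S:7]1`, and C4 also carries one hydrogen. C4 is bonded to S7 and to C8, C8 shares the ring double bond with C3, and C3 is bonded back to S7. That makes a four-membered ring with sulfur in it. C3 and C8 each carry one hydrogen. The whole step as drawn: `CC(C)C[C@@H:4]1[CH:8]=[CH:3][S:7]1>>CC(C)C/[CH:4]=[CH:8]/[CH:3]=[S:7]`. Reading across the two sides, S7-C4 breaks and the ring is gone. C8-C4 rises to a double bond, C3-C8 drops to a single bond, and S7-C3 rises to a double bond, which leaves an open chain ending in a carbon-sulfur double bond. As drawn, from left to right, this step is a four-electron ring opening of a 2H-thiete.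

What I want from these notes: how high is the barrier to this step, how far does that number shift from one level to another, and what happens to the reaction energy across those same levels? The level is B3LYP-D3(BJ)/def2-SVP in the gas phase, the energies are given in electronic energy and a barrier is counted from the reactant at its lowest located minimum, unless something else is named. That level is also where the saddle point and the minima on both sides were optimised; each of the other levels below is a single point on those geometries.

Shifts come first. Start with a level that keeps the basis set of the geometry's own level and has another functional: going from B3LYP-D3(BJ)/def2-SVP to PBE0-D3(BJ)/def2-SVP//B3LYP-D3(BJ)/def2-SVP, in electronic energy in the gas phase, raises the barrier, counted from the reactant at its lowest located minimum, by 3.8 kcal/mol. Next comes a level that differs in functional and basis set both: going from B3LYP-D3(BJ)/def2-SVP to M06-2X/6-31G(d)//B3LYP-D3(BJ)/def2-SVP, in electronic energy in the gas phase, raises the barrier, counted from the reactant at its lowest located minimum, by 5.5 kcal/mol. The last level in this set also differs in both: going from B3LYP-D3(BJ)/def2-SVP to ωB97M-V/def2-TZVP//B3LYP-D3(BJ)/def2-SVP, in electronic energy in the gas phase, raises the barrier, counted from the reactant at its lowest located minimum, by 5.7 kcal/mol.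

Now the barriers themselves, in the same order. The saddle point of this step comes with a barrier of 20.8 kcal/mol in electronic energy above the reactant at its lowest located minimum at B3LYP-D3(BJ)/def2-SVP in the gas phase. For the first single point the step has a barrier of 24.6 kcal/mol in electronic energy above the reactant at its lowest located minimum at PBE0-D3(BJ)/def2-SVP//B3LYP-D3(BJ)/def2-SVP in the gas phase. The second single point brings a barrier of 26.3 kcal/mol in electronic energy above the reactant at its lowest located minimum at M06-2X/6-31G(d)//B3LYP-D3(BJ)/def2-SVP in the gas phase. With the third, the calculation arrives at a barrier of 26.5 kcal/mol in electronic energy above the reactant at its lowest located minimum at ωB97M-V/def2-TZVP//B3LYP-D3(BJ)/def2-SVP in the gas phase.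

Now the reaction energies, again in that order. The step as drawn has a reaction energy of -10.5 kcal/mol in electronic energy between the reactant and the product, each at its lowest located minimum at B3LYP-D3(BJ)/def2-SVP in the gas phase. Next stands a reaction energy of -5.4 kcal/mol in electronic energy between the reactant and the product, each at its lowest located minimum at PBE0-D3(BJ)/def2-SVP//B3LYP-D3(BJ)/def2-SVP in the gas phase. Then comes a reaction energy of -7.2 kcal/mol in electronic energy between the reactant and the product, each at its lowest located minimum at M06-2X/6-31G(d)//B3LYP-D3(BJ)/def2-SVP in the gas phase. The last entry for my notes is a reaction energy of -4.8 kcal/mol in electronic energy between the reactant and the product, each at its lowest located minimum at ωB97M-V/def2-TZVP//B3LYP-D3(BJ)/def2-SVP in the gas phase.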